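Student: How high is the barrier for closing this diene to a three-membered ring, and how close did a guess made from the structures alone come?

Tutor: Let us begin with what the forecaster could see. It had the two drawn structures, the list of bonds that change, the method and the medium. It had no energy, no distance and no charge from the calculation. The starting material is `C[C:9](C)=[CH:5][CH:1]=[C:4](N)N`, a chain with two amino groups on C4 and two methyl groups on C9. The product is `CC1(C)[CH-][C@@H]1C(N)=[NH2+]`. With the labels in place the step reads `C[C:9](C)=[CH:5][CH:1]=[C:4](N)N>>C[C:9]1(C)[C@@H:1]([C:4](N)=[NH2+])[CH-:5]1`. C9-C1 forms, and that closes a ring of three atoms: C9, C1 and C5. As drawn, C9-C5 drops to a single bond, C4-C1 drops to a single bond and the bond from C4 to one nitrogen rises to a double bond. The product carries a formal negative charge on C5 and a formal positive charge on a nitrogen attached to C4. No hydrogen changes its place.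

From these drawings the forecaster reasoned that a nitrogen lone pair would push toward C4. It pictured the electrons of the neighbouring double bond making the new bond, and it pictured the other double bond collapsing onto C5 as a lone pair. The forecaster thought that the carbanion inside the small ring would get no help from the two methyl groups. It also held that the cationic end could not spread onto that carbon. The forecaster argued that building a small ring, giving up the conjugation of the chain and separating charge with no solvent around should put the product very high above the reactant. The transition state would then look like the product, with the new bond expected to be close to its final length. The barrier was expected to lie only a little above the energy of the product.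

Now to the calculation. The geometry comes before the energies. The saddle point has a single imaginary frequency of 327i cm-1, and the path has a single stage. The calculation gives a C9-C1 distance of 1.78 Å at the transition state, which can be set beside a C9-C1 distance of 1.62 Å at the product end of the path. A word on the bookkeeping of electrons: charges are IAO charges and bond orders are Wiberg bond orders in the IAO basis, at B3LYP-D3(BJ)/def2-SVP. At the saddle point the calculation finds a C9-C1 bond order of 0.54 at the transition state, along with a C9-C5 bond order of 1.27 and a C4-C1 bond order of 1.37. As for the new bond, C9-C1 has covered 74% of the way to its product bond order. The charges on the two carbons that join can be read at both places. The calculation gives C9 with a charge of -0.01 e at the reactant end of the path and C1 with a charge of -0.29 e. At the saddle point it gives C9 with a charge of 0.14 e at the transition state and C1 with a charge of -0.18 e.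

Your question was about the height, and for that a convention is needed: unless something else is named, an energy here is an electronic energy at ωB97M-V/def2-TZVP on geometries from B3LYP-D3(BJ)/def2-SVP in the gas phase, and a barrier is counted from the minimum at the reactant end of the path. The calculation gives a barrier of 65.6 kcal/mol in electronic energy above the minimum at the reactant end of the path at ωB97M-V/def2-TZVP//B3LYP-D3(BJ)/def2-SVP in the gas phase. For the step as a whole it gives a reaction energy of 62.2 kcal/mol in electronic energy between the minima at the two ends of the path at ωB97M-V/def2-TZVP//B3LYP-D3(BJ)/def2-SVP in the gas phase.

That leaves the three guesses, one at a time. On the length of the new bond: the blind forecast of 1.76 Å for C9-C1 at the transition state came out 0.02 Å too short, which counts as a hit. On the place of the saddle point along the path: the blind forecast that the transition state would be late holds: this is a late transition state. On the height: the blind forecast of 60.0 kcal/mol for the barrier in electronic energy above the minimum at the reactant end of the path at ωB97M-V/def2-TZVP//B3LYP-D3(BJ)/def2-SVP in the gas phase came out 5.6 kcal/mol too low.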